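We begin at the reactant end of the path, with the structures as drawn on the board: `Fc1c(F)c(F)c([C:8]#[CH:4])c(F)c1F.Cl[B:2](Cl)[Cl:1]>>Fc1c(F)c(F)c(/[C:8](=[CH:4]/[Cl:1])[B:2](Cl)Cl)c(F)c1F`. As drawn, from left to right, this step is a haloboration of an alkyne, boron and the halogen adding to one side over four centres. Let us read the left side slowly. The alkyne has C8 and C4 joined by a triple bond; C8 carries a benzene ring with five fluorine atoms, and C4 carries one hydrogen. The other partner has B2 at its centre with three chlorine atoms, one of them labelled Cl1. Now the right side: C8 carries the ring and B2, C4 carries its hydrogen and Cl1, and B2 keeps two chlorine atoms. So two bonds form, C8-B2 and C4-Cl1, and one breaks, B2-Cl1. Between C8 and C4 we draw a triple bond on the left and a double bond on the right. The four centres are C8, C4, B2 and Cl1, and Cl1 is bonded to B2 on one side of the arrow and to C4 on the other.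

What the drawing leaves open we can write as questions, and we take each one as the path reaches it. In the corner of the board we note the setting, unless another is named: electronic energy, B3LYP-D3(BJ)/def2-SVP, the gas phase, with a barrier measured from the complex of the two partners. Next to it we note that the bond orders are of Wiberg's kind, in the IAO basis.

Where does the transition state lie? The transition state is reached at 32% of the stretch of the path in which the bonds change. The atoms to watch there are C8, C4, B2 and Cl1: the point at 32% of the stretch of the path in which the bonds change has an electronic energy at B3LYP-D3(BJ)/def2-SVP in the gas phase of 27.9 kcal/mol above the complex of the two partners, with 1.74 Å for C8-B2 (bond order 0.60), 2.39 Å for C4-Cl1 (0.29), 1.94 Å for B2-Cl1 (0.80). How high is that climb? The calculation gives a barrier of 27.9 kcal/mol above the complex of the two partners, in electronic energy at B3LYP-D3(BJ)/def2-SVP in the gas phase. Beside it stands a barrier of 29.1 kcal/mol above the complex of the two partners, in electronic energy at ωB97M-V/def2-TZVP//B3LYP-D3(BJ)/def2-SVP in the gas phase.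

How far have the bond changes come at the transition state? Judged by how far the bond changes have come at the transition state, 41% on average (under 40% early, over 60% late), the transition state is central; the per cent of the stretch says where it lies on the way, which is another measure. And where does C8-B2 stand at the transition state against the other two bonds? At the transition state, C8-B2 is further along than C4-Cl1, and at the transition state, C8-B2 is further along than B2-Cl1.

Do C4-Cl1 and B2-Cl1 change together, or one after the other? Along the path C4-Cl1 and B2-Cl1 change together. The path has a single stage. What of each bond's own timing along the stretch? C8-B2 has made half of its change by 27% of the stretch of the path in which the bonds change, C4-Cl1 has made half of its change by 41% of that stretch, and B2-Cl1 has made half of its change by 45% of that stretch.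

Now we go on to Cl1, between B2 and C4, and look at all three bonds again: the point at 99% of the stretch of the path in which the bonds change has an electronic energy at B3LYP-D3(BJ)/def2-SVP in the gas phase of 3.7 kcal/mol below the complex of the two partners, with 1.57 Å for C8-B2 (bond order 0.92), 1.76 Å for C4-Cl1 (1.03), 2.77 Å for B2-Cl1 (0.08). At 99% of that stretch the path is not yet at its end: the energy there lies 9.1 kcal/mol above the minimum at the product end of the path. For the whole step we have a reaction energy that comes to -12.8 kcal/mol between the minima at the two ends of the path, in electronic energy at B3LYP-D3(BJ)/def2-SVP in the gas phase.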